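`[H]/[N:5]=[N:7]\OC.[NH3:8]`

Let us take this case bond by bond, and you keep the atom labels in view as we go. N7-H8 forms, N5-N8 forms, and N8-H8 breaks. The N7-N5 bond, drawn double in the starting material, drops to a single bond. That is the whole ledger.

Now the structures. One molecule is `[H]/[N:5]=[N:7]\OC`: N5 carries a hydrogen, and N7 carries the methoxy group through its oxygen. The other molecule is ammonia, `[NH3:8]`, where N8 holds H8 and two further hydrogens. The product is `CO[NH:7][NH:5][NH2:8]`, a chain of three nitrogens in a row, with the methoxy group still on N7.

What does that ask of the atoms? N8 attaches to N5, and H8 moves from N8 to N7. Follow the four reacting atoms round: N5, N7, H8, N8, and back to N5. At the transition state the reacting atoms form a ring of four atoms.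

Three things are open. Do the nitrogen-nitrogen bond and the hydrogen transfer change side by side, or one after the other? Where on the path does the transition state lie? And how high is the barrier?

Two conventions, and then we walk. For the energies, energies are given in electronic energy at B3LYP-D3(BJ)/def2-SVP in the gas phase, unless something else is named, and a barrier is counted from the complex of the two partners. For the bonds, bond orders are Wiberg bond orders in the IAO basis and charges are IAO charges.

Start at the reactant end and look at the two nitrogens that have to meet, and at H8, which is still drawn on N8. How do these atoms stand there? In the calculation, 4% into the stretch of the path in which the bonds change, the electronic energy at B3LYP-D3(BJ)/def2-SVP in the gas phase stands at 34.3 kcal/mol above the complex of the two partners; N7-H8 is 2.17 Å long (bond order 0.01), N5-N8 is 1.98 Å long (0.21), N8-H8 is 1.02 Å long (0.91).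

Keep those three bonds in your notes. The next thing to ask is the sequence. On the two new bonds, along the path N5-N8 changes before N7-H8. On the bond that has to go, along the path N8-H8 lags behind N5-N8.

Where, then, is the top of the path? The computed profile locates it: the transition state lies at 65% of the stretch of the path in which the bonds change.

How high is it? The saddle point stands for a 78.3 kcal/mol barrier in electronic energy above the complex of the two partners at B3LYP-D3(BJ)/def2-SVP in the gas phase. Does a second level, applied to the same geometry, see another height? There the result is a 79.0 kcal/mol barrier in electronic energy above the complex of the two partners at ωB97M-V/def2-TZVP//B3LYP-D3(BJ)/def2-SVP in the gas phase.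

Now step just beyond the top, toward the product end. What you want to watch here is H8, placed between the nitrogen it leaves and the nitrogen it goes to, and beside it the N5-N8 distance. Compare each entry with what you wrote down at the reactant end, bond for bond, and read the energy against the barrier you have just heard. At this place on the product side, 72% into the stretch of the path in which the bonds change, the electronic energy at B3LYP-D3(BJ)/def2-SVP in the gas phase stands at 74.3 kcal/mol above the complex of the two partners; N7-H8 is 1.33 Å long (bond order 0.53), N5-N8 is 1.61 Å long (0.89), N8-H8 is 1.37 Å long (0.37).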